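`CC(=O)O[C@:6]1(C)[CH:7]=[CH:8][O:9]1`

A: C6 carries an acetoxy group and a methyl group, C7 and C8 each carry one hydrogen, and O9 links C8 back to C6. The step as drawn is `CC(=O)O[C@:6]1(C)[CH:7]=[CH:8][O:9]1>>CC(=O)O/[C:6](C)=[CH:7]/[CH:8]=[O:9]`.

B: What is the skeleton on the left?

A: A four-membered ring of C6, C7, C8 and O9, with a double bond between C7 and C8. C6 holds two oxygens, O9 in the ring and the oxygen of the acetoxy group. Its four substituents are all different, so C6 is a stereocentre as drawn.

B: And on the right?

A: An open chain. C8 is an aldehyde carbon with O9 doubly bonded to it, and C6 is joined to C7 by a double bond, still bearing the acetoxy and methyl groups.

B: Which connection is gone, then?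

A: O9-C6 breaks. It is the one bond that breaks. No bond forms between atoms that were apart on the left.

B: What becomes of the other ring bonds?

A: Each changes its order. The carbon-carbon double bond of the ring changes place, and the carbon-oxygen bond that stays gains double-bond character.

B: Does the acetoxy group take part?

A: Its atoms carry no labels, and its bonds stand the same on both sides as drawn. On the right C6 has three neighbours, and the stereocentre is gone.

B: What does this ring opening cost?

A: Each number in a solvent rests on single points at the gas-phase geometries, in electronic energy at B3LYP-D3(BJ)/def2-SVP, and is set against the gas phase; the barrier is counted from the minimum at the reactant end of the path; up to 0.5 kcal/mol counts as about the same.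

B: The calculation gives this ring opening a barrier of 16.5 kcal/mol in the gas phase.

A: With the conductor-like model, acetonitrile lowers the barrier by 0.4 kcal/mol; toluene lowers it by 0.2 kcal/mol: both count as about the same as in the gas phase.

B: With SMD, acetonitrile lowers the barrier by 0.6 kcal/mol; toluene lowers it by 0.5 kcal/mol: the second counts as about the same as in the gas phase.

A: For each solvent the two continuum models, the conductor-like one and SMD, give barriers within 0.5 kcal/mol of each other.

B: By charge is meant the IAO charge.

A: The labelled atoms are C6, C7, C8 and O9, the atoms of the ring as drawn, and at them O9-C6 breaks, C7-C6 rises to a double bond, O9-C8 rises to a double bond and C8-C7 drops to a single bond. The labelled atoms bear 0.30 e more charge, whatever its sign, at the transition state than at the reactant end of the path. In every 100 steps computed alike whose labelled atoms bear over 0.10 e more charge, signs aside, at the transition state, acetonitrile in the conductor-like model lowers the barrier in 64, raises it in 16 and leaves it about the same in 20: this step belongs to the 20 with about the same barrier; in SMD acetonitrile lowers this step's barrier.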